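Bonds to make and break in `C[C:9](=[O:8])[C:4](C1CCCC1)=[C:1]=[O:10].C[C:5]#[CH:3]>>C[c:9]1[o:8][c:5](C)[cH:3][c:1](=[O:10])[c:4]1C1CCCC1`: O8-C5 and C1-C3 form, and no bond breaks outright. No atom leaves either. Everything else is a change of bond order. C9-C4 is a single bond in the ketene and rises to a double bond. O8-C9 is the carbonyl of the acetyl group and drops to a single bond. C4-C1 is the carbon-carbon double bond of the ketene unit and drops to a single bond. C5-C3 is the triple bond of propyne and ends as a double bond in the ring. C1-O10 is drawn double on both sides of the arrow.

Who is who, for my own sanity. In the ketene, C4 carries the cyclopentyl ring, the acetyl group (C9 with its methyl group and O8) and the ketene carbon C1, and C1 is bonded to C4 and O10. In propyne, C3 is the terminal carbon with its hydrogen, and C5 is the internal carbon with the methyl group.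

Now walk round the product: O8, C9, C4, C1, C3, C5, back to O8. That is a six-membered ring with one ring oxygen, O8, and O10 stays outside it as the carbonyl oxygen on C1. The ketene supplies the four-atom stretch O8, C9, C4, C1, and propyne supplies C5 and C3. The orientation as drawn: terminal C3 bonds to the central ketene carbon C1, and internal C5 bonds to the acetyl oxygen O8. The two methyl groups therefore end up on C9 and C5, on either side of O8, and the cyclopentyl ring stays on C4, between C9 and C1.

No structure was relaxed in a solvent: each number there rests on single points at the gas-phase geometries and is set against the gas phase; energies are electronic, at B3LYP-D3(BJ)/def2-SVP, the barrier counted from the complex of the two partners; 0.5 kcal/mol or less counts as about the same. In the calculation this step has a barrier of 20.3 kcal/mol in the gas phase. For acetonitrile, the conductor-like model raises the barrier by 1.2 kcal/mol; SMD raises it by 1.2 kcal/mol. For toluene, the conductor-like model raises the barrier by 0.6 kcal/mol; SMD raises it by 0.2 kcal/mol: the second counts as about the same as in the gas phase. In the drawn product, C3 still bears its hydrogen and sits between C5 and C1. In the conductor-like model the barrier comes out 0.6 kcal/mol higher in acetonitrile than in toluene. The charges are IAO charges. The labelled atoms are the acetyl carbon C9 and its oxygen O8, the ketene atoms C4, C1 and O10, and the alkyne carbons C5 and C3; at them O8-C5 and C1-C3 form, C9-C4 rises to a double bond, O8-C9 and C4-C1 drop to single bonds, and C5-C3 goes from triple to double. Signs aside, the labelled atoms bear 0.12 e more charge at the transition state than at the reactant end of the path. In every 100 steps computed alike whose labelled atoms bear over 0.10 e more charge, signs aside, at the transition state, acetonitrile in the conductor-like model lowers the barrier in 62, raises it in 17 and leaves it about the same in 21: this step belongs to the 17 with the higher barrier; in SMD acetonitrile raises this step's barrier.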